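The groups at the reacting atoms can be read directly from the drawn reaction, `O=[C:8]1[CH2:5][C@:9](c2ccccc2)(c2ccccc2F)[O:7]1>>O=[C:8]=[O:7].Fc1ccccc1[C:9](c1ccccc1)=[CH2:5]`. As drawn, from left to right, this step is a loss of carbon dioxide from a beta-lactone ([2+2] cycloreversion to an alkene).

The reactant is a beta-lactone, a ring of four atoms closed by an ester link. Going round that ring, C8 is the carbonyl carbon: it bears the exocyclic oxygen and is bonded to the ring oxygen O7 and to the methylene carbon C5. C5 carries two hydrogens and no other group, and it stands between C8 and C9. C9 has no hydrogen: its four bonds go to O7, to C5, to an unsubstituted phenyl group and to a phenyl group with a fluorine on the ring carbon next to the point of attachment. With four different groups, C9 is a stereocentre, and the reactant is drawn as one configuration of it. O7 bears no substituent beyond its two ring bonds, to C8 and C9. Both aryl groups stand on C9, and C5, C8 and O7 carry none.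

Two bonds of the ring break: C5-C8, between the methylene carbon and the carbonyl carbon, and C9-O7, between the diaryl carbon and the ring oxygen. The two remaining ring bonds are C5-C9 and O7-C8. C5-C9 rises to a double bond, and O7-C8 rises to a double bond as well. C8 ends with double bonds to two oxygens, O7 and the exocyclic oxygen, and this fragment leaves as carbon dioxide. C5 and C9 make up the alkene: C5 is its methylene end, and C9 is its other end, bearing the phenyl and fluorophenyl groups. With a double bond to C5 and two aryl groups, C9 has three neighbours and is a stereocentre no longer. The phenyl group, the fluorophenyl group and the carbon-fluorine bond come through the step as drawn with no change. No bond forms between atoms that were apart in the reactant. The two breaking bonds share no atom, so one molecule gives two. The path of the step joins the lactone at one end to the pair of carbon dioxide and alkene at the other.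

Counted from the minimum at the reactant end of the path, the energies are electronic, at B3LYP-D3(BJ)/def2-SVP in the gas phase; how far a bond has come is measured by the share made of its change in Wiberg bond order from end to end of the path. The step has a barrier of 29.7 kcal/mol and a reaction energy of -14.7 kcal/mol. The saddle point in numbers: C5-C8 1.67 Å (bond order 0.71) and C9-O7 2.31 Å (bond order 0.13). 55%: so far, on the mean, the two breaking bonds have come at the saddle point; over 142 steps of the class, computed alike, the median is 59%, and the middle eight tenths run from 57% to 60%: this step lies under the lower end of that span. Of these steps the half with a reaction energy of -14.7 kcal/mol or under has its saddle points at a median of 59%, the other half at 59%: within a point of each other: in this class the two halves do not part; this step is of the more downhill half. From class to class: of the 87 classes computed alike, the third whose median reaction energies are the most downhill (-107.9 kcal/mol to -31.5 kcal/mol) has its classes' saddle points at a median of 27%, the middle third 39%, the third at the uphill end (-9.5 kcal/mol to +39.7 kcal/mol) 51%; this step's class, at -14.7 kcal/mol, is of the middle third; for related steps textbooks know this direction, the more downhill the earlier the saddle point, as the Hammond postulate. In 0 of every 100 steps of this step's class the bond that stands in C5-C8's place is further along at the saddle point than the one in C9-O7's, in 98 the other way round; in 2 the two are level or no call can be made; in this step C9-O7 is the further along. In this step's class the bonds have come within 2 points of the class's median in eight of ten or more of the steps: so much to allow for on a next step of the class. With the geometries unchanged, a better level, ωB97M-V/def2-TZVP, gives this step a barrier of 36.9 kcal/mol.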